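Which bonds have to be made and broken in `O=[S:3]1(=O)[CH2:2][CH:1]=[CH:5][CH:9]=[C:4](c2ccc(Br)cc2)[CH2:8]1>>O=[S:3]=O.Brc1ccc([C:4](/[CH:9]=[CH:5]\[CH:1]=[CH2:2])=[CH2:8])cc1`?

The step drawn here, read from left to right, is a cheletropic loss of sulfur dioxide from a 2,7-dihydrothiepine 1,1-dioxide to a hexa-1,3,5-triene whose middle double bond is cis along the chain.

Which bonds are gone on the product side? C2-S3 and C8-S3 break, two bonds, one on each side of the sulfur. With them gone, S3 is bonded to its two oxygens alone.

What does the molecule on the left look like? It is `O=[S:3]1(=O)[CH2:2][CH:1]=[CH:5][CH:9]=[C:4](c2ccc(Br)cc2)[CH2:8]1`, a seven-membered ring of six carbons and one sulfur. S3 carries two doubly bonded oxygens and is joined to the methylene carbons C2 and C8. From C2 the ring runs to C1 by a single bond, from C1 to C5 by a double bond, from C5 to C9 by a single bond, from C9 to C4 by a double bond, and from C4 to C8 by a single bond.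

What sits beside the two carbons that part from sulfur? C2 has as its neighbour C1, which bears one hydrogen. C8 has as its neighbour C4, which bears a para-bromophenyl group and no hydrogen. The two ends of the ring are therefore different as drawn.

What stands on the right? There are two molecules: sulfur dioxide, `O=[S:3]=O`, which holds S3, and the open chain `[CH2:2]=[CH:1]/[CH:5]=[CH:9]\[C:4](=[CH2:8])c1ccc(Br)cc1`. The chain has six carbons in the order C2, C1, C5, C9, C4, C8, with C2 and C8 as its methylene ends.

Which bonds among the carbons change? C2-C1, C5-C9 and C4-C8 each rise to a double bond. C1-C5 and C9-C4 each drop to a single bond. The drawing joins no two atoms that are apart on the left.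

The two levels differ in how the energy is computed, not in the structures: the geometries are those of B3LYP-D3(BJ)/def2-SVP; electronic energies in the gas phase are used throughout; reaction energies are differences between the separate, relaxed molecules of the two sides.

This step's reaction energy reads 17.2 kcal/mol at B3LYP-D3(BJ)/def2-SVP and 19.3 kcal/mol at B3LYP-D3(BJ)/def2-TZVP; that is a shift of +2.1 kcal/mol.

For this class (137 counted steps), the shift has a median of +3.2 kcal/mol, eight of ten from +1.7 kcal/mol to +3.9 kcal/mol; among those counted, this step lies inside that span.

On a further step of the class, the class's rule gives that step's reaction energy at B3LYP-D3(BJ)/def2-TZVP as the one at B3LYP-D3(BJ)/def2-SVP plus 3.2 kcal/mol, with a margin of 1.5 kcal/mol, as far as that span reaches from the median; that margin is on the change of level alone.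

Applied to this step, the rule turns 17.2 kcal/mol into 20.4 kcal/mol (plus 3.2 kcal/mol); the calculation at B3LYP-D3(BJ)/def2-TZVP has 19.3 kcal/mol; the difference, 1.1 kcal/mol, is inside the margin.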